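`C=CC[N+:6](=[CH2:2])[O-:7].C=CC[CH:9]=[CH2:3]`

Five atoms make up the ring in which the bonds change: C2, N6 and O7 of `C=CC[N+:6](=[CH2:2])[O-:7]`, and C9 and C3 of `C=CC[CH:9]=[CH2:3]`. C2-C9 forms and O7-C3 forms, which closes the ring of the product `C=CC[C@@H:9]1[CH2:3][O:7][N:6](CC=C)[CH2:2]1`. In the drawn structures C2-N6 drops to a single bond, and C9-C3 drops to a single bond as well. Each partner also carries an allyl group that takes no part in the step. The transition state is the exo one.

One saddle point lies between these structures, yet its height can be quoted in several ways. How high is it in each kind of energy? From which starting point is it counted, and how far apart do the starting points lie?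

A convention comes before any number: unless something else is named, an energy here is an electronic energy at ωB97M-V/def2-TZVP on geometries from B3LYP-D3(BJ)/def2-SVP in the gas phase, and a barrier is counted from the separated molecules. On that convention the calculation gives a barrier of 13.1 kcal/mol in electronic energy above the separated molecules at ωB97M-V/def2-TZVP//B3LYP-D3(BJ)/def2-SVP in the gas phase.

The kinds of energy are then taken in turn. With the vibrational ground state included, the computed value is a barrier of 14.6 kcal/mol in electronic energy with zero-point energy above the separated molecules at ωB97M-V/def2-TZVP//B3LYP-D3(BJ)/def2-SVP in the gas phase. The enthalpy of activation is the difference in heat content, thermal terms included, between the transition state and the chosen starting point. For this step it comes out as a barrier of 13.9 kcal/mol in enthalpy above the separated molecules at ωB97M-V/def2-TZVP//B3LYP-D3(BJ)/def2-SVP in the gas phase. The free energy follows, and here the same saddle point shows a barrier of 27.0 kcal/mol in free energy (harmonic, 1 atm) above the separated molecules at ωB97M-V/def2-TZVP//B3LYP-D3(BJ)/def2-SVP in the gas phase. On the geometry level itself, going from electronic energy to free energy (harmonic, 1 atm) at B3LYP-D3(BJ)/def2-SVP in the gas phase raises the barrier, counted from the separated molecules, by 13.9 kcal/mol. What does another treatment of the low modes do to this value? With it the result is a barrier of 27.6 kcal/mol in free energy (low modes after Grimme, 1 atm) above the separated molecules at ωB97M-V/def2-TZVP//B3LYP-D3(BJ)/def2-SVP in the gas phase. The standard state is the remaining choice within the free energy; at the other one, with the harmonic treatment, the step has a barrier of 25.1 kcal/mol in free energy (harmonic, 1 M) above the separated molecules at ωB97M-V/def2-TZVP//B3LYP-D3(BJ)/def2-SVP in the gas phase.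

The second question concerns the starting point. The two partners form a complex ahead of the saddle point, and the count can begin there. The optimised structures then yield a barrier of 17.4 kcal/mol in electronic energy above the complex of the two partners at ωB97M-V/def2-TZVP//B3LYP-D3(BJ)/def2-SVP in the gas phase. In free energy the corresponding figure is a barrier of 20.8 kcal/mol in free energy (harmonic, 1 atm) above the complex of the two partners at ωB97M-V/def2-TZVP//B3LYP-D3(BJ)/def2-SVP in the gas phase. As for the distance between the two starting points on the geometry level, counted from the complex of the two partners the barrier in electronic energy at B3LYP-D3(BJ)/def2-SVP in the gas phase is 6.8 kcal/mol higher than counted from the separated molecules. One caution: in a basis of this size each partner borrows the other's basis functions once the two are close, which lowers the complex and the transition state by a few kcal/mol against the separated molecules (basis-set superposition).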